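`c1ccn2c(c1)[n:3][c:7](-[c:6]1[c:4]([F:5])ccc[cH:8]1)[c:2]2-[c:1]1cccnc1` is case A. Start at the far end of the fused pair, in the six-membered ring, cross the shared nitrogen into the five-membered ring, and stop at C7, where the bond C6-C7 holds a benzene ring; that bond is the axis. Of the four atoms beside the axis of case A, C8 bears a hydrogen, C4 bears a fluorine, N3 is bare and C2 bears an aryl ring. Behind both geometries and energies stands OrbMol v2, a neural network potential.

Second drawing: `O=C1COc2cc[c:16](-[c:12]3cc(C(F)(F)F)[n:10][n:14]3-[c:11]3[c:9](F)ccc[cH:15]3)cc2N1`, case B. Begin at the carbonyl carbon of the six-membered ring that holds an oxygen and a nitrogen, move into the benzene ring fused to it, and reach C16. From there the bond to C12 enters a five-membered ring with the bonded nitrogens N10 and N14 and a trifluoromethyl group on the carbon beside N10. N14-C11 is the axis, and it carries another benzene ring. Next to the axis of case B, C12 bears an aryl ring, N10 is bare, C9 bears a fluorine and C15 bears a hydrogen.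

Third drawing: `C[S:20][c:17]1nc2ccccc2[c:22](=S)[n:24]1-[c:19]1[c:18]([F:21])ccc[c:23]1F`, case C. Begin at the methyl group on S20, step along S20-C17 into a six-membered ring fused to a benzene ring, and go on from C17 to N24. N24-C19 is the axis, with a benzene ring at its far end. Next to the axis of case C, C23 bears a fluorine, C18 bears a fluorine, C17 bears a sulfur substituent and C22 bears a sulfur substituent. Cases A and B hang that benzene ring on a five-membered ring, case C on a six-membered one. Each shows the passage of two joined aromatic rings through one plane. How do the barriers rank?

Now walk each axis through the plane, in the same order of cases, and note which neighbours meet. At the saddle point C4 of case A faces N3 and C8 faces C2. Before the turn the angle between the two ring planes of case A is about 55°, at the transition state 1°, after the turn about 55°. The group joined through C2-C1 of case A turns as well. Where C4 of case A passes N3, F5···N3 closes to 2.66 Å at the saddle point. In the flat form of case B C12 lines up with C15, and N10 with C9. The angle between the two ring planes of case B is about 75° before the turn, 0° at the saddle point and about 65° after the turn. C16-C12 of case B turns as well on the way. Where C12 of case B passes C15, the nearest approach is C16···H15 at 2.25 Å. Going through the plane brings C17 of case C past C18 and C22 past C23. At the transition state the angle between the two ring planes of case C comes to 6°; it is about 90° before the turn and about 90° after the turn. At the transition state, where C17 of case C meets C18, S20···F21 is down to 2.74 Å.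

Gas-phase electronic energy is meant, counted from the starting minimum. The energies open with a barrier of 3.9 kcal/mol for case A. One starting conformer of each molecule was followed. Next comes a climb of 8.9 kcal/mol to the saddle point for case B. The list ends with a saddle point 37.1 kcal/mol above the start for case C. The potential imitates ωB97M-V with def2-TZVPD. The end of case A lies at 0.5 kcal/mol against the start, which counts as level. Each molecule has one computed saddle point here, and more may exist. The end minus the start of case B comes to 0.3 kcal/mol, and the two count as level, and the end of case C lies at 0.0 kcal/mol against the start, which counts as level. The barriers rise in the order case A, case B, case C. Hold the neighbour lists from the top of these notes beside that order. These are different molecules, so a gap in barrier need not come from the axis alone.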